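`COC(=O)[C:4]1=[C:2](C(OC)OC)[O:9][C:10](=[O:6])[C:3]1=[O:8]`

The question: how high is the barrier of this step, and which number does "the barrier" name? The reactant holds a five-membered ring with one ring oxygen. C4 carries the methyl ester group and C2 carries the dimethoxymethyl group, and these two carbons share the ring double bond. O9 links C2 to C10. C10 bears the carbonyl oxygen O6 and is joined to C3, which bears the carbonyl oxygen O8 and closes the ring at C4. The reaction as drawn is `COC(=O)[C:4]1=[C:2](C(OC)OC)[O:9][C:10](=[O:6])[C:3]1=[O:8]>>COC(=O)[C:4]([C:2](C(OC)OC)=[O:9])=[C:3]=[O:8].[C-:10]#[O+:6]`. As drawn, from left to right, this step is a loss of carbon monoxide from a furan-2,3-dione to an alpha-oxoketene.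

Reading the two ends against each other, O9-C10 breaks and C10-C3 breaks, and C10 leaves with O6. O9-C2 rises to a double bond, C3-C4 rises to a double bond, C10-O6 rises to a triple bond, and C4-C2 drops to a single bond. The open chain then has a ketene end on C4 and a ketone carbonyl at C2, which still holds the dimethoxymethyl group. How high does the saddle point of this change stand over the reactant, and how does that height read in each kind of energy?

For what comes now, the level is ωB97M-V/def2-TZVP//B3LYP-D3(BJ)/def2-SVP in the gas phase and the energies are given in electronic energy, unless something else is named; a barrier is counted from the reactant at its lowest located minimum. The step has a barrier of 25.1 kcal/mol in electronic energy above the reactant at its lowest located minimum at ωB97M-V/def2-TZVP//B3LYP-D3(BJ)/def2-SVP in the gas phase. Every further number starts from this one saddle point and this one reactant. Zero-point energy is the next term, and the climb comes out as a barrier of 22.5 kcal/mol in electronic energy with zero-point energy above the reactant at its lowest located minimum at ωB97M-V/def2-TZVP//B3LYP-D3(BJ)/def2-SVP in the gas phase. Enthalpy comes next, with a barrier of 23.0 kcal/mol in enthalpy above the reactant at its lowest located minimum at ωB97M-V/def2-TZVP//B3LYP-D3(BJ)/def2-SVP in the gas phase.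

The next kind is the one that transition state theory places in the exponent of the rate constant: the difference between transition state and reactant at a given temperature and standard state, with all thermal terms included. The harmonic treatment gives a barrier of 21.8 kcal/mol in free energy (harmonic, 1 atm) above the reactant at its lowest located minimum at ωB97M-V/def2-TZVP//B3LYP-D3(BJ)/def2-SVP in the gas phase. Going from electronic energy to free energy (harmonic, 1 atm) at B3LYP-D3(BJ)/def2-SVP in the gas phase lowers the barrier, counted from the reactant at its lowest located minimum, by 3.3 kcal/mol. What does the treatment of the low modes do to this figure? The step carries a barrier of 22.0 kcal/mol in free energy (low modes after Grimme, 1 atm) above the reactant at its lowest located minimum at ωB97M-V/def2-TZVP//B3LYP-D3(BJ)/def2-SVP in the gas phase. Going from electronic energy to free energy (low modes after Grimme, 1 atm) at B3LYP-D3(BJ)/def2-SVP in the gas phase lowers the barrier, counted from the reactant at its lowest located minimum, by 3.1 kcal/mol. The standard state is the remaining choice. The harmonic treatment then carries a barrier of 21.8 kcal/mol in free energy (harmonic, 1 M) above the reactant at its lowest located minimum at ωB97M-V/def2-TZVP//B3LYP-D3(BJ)/def2-SVP in the gas phase. The treatment after Grimme carries a barrier of 22.0 kcal/mol in free energy (low modes after Grimme, 1 M) above the reactant at its lowest located minimum at ωB97M-V/def2-TZVP//B3LYP-D3(BJ)/def2-SVP in the gas phase.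

Where does the step lead? The step has a 6.4 kcal/mol reaction energy in electronic energy between the minima at the two ends of the path at ωB97M-V/def2-TZVP//B3LYP-D3(BJ)/def2-SVP in the gas phase. The path shows an 11.8 kcal/mol reaction energy in electronic energy between the minima at the two ends of the path at B3LYP-D3(BJ)/def2-SVP in the gas phase.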